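Which bonds have to be made and broken in `[N-:9]=[N+:6]=[O:3].C[C:8](C1OCCO1)=[CH2:5]>>C[C@@:8]1(C2OCCO2)[O:3][N:6]=[N:9][CH2:5]1`, and what is attached at each reacting atom?

As drawn, from left to right, this step is a 1,3-dipolar cycloaddition of nitrous oxide to an alkene.

The bonds to be made are O3-C8 and N9-C5, and no bond breaks. O3-N6 drops to a single bond, and C8-C5 drops to a single bond. One molecule is nitrous oxide, an open chain of three atoms with N6 in the middle. N9 is its terminal nitrogen and carries the formal negative charge, N6 carries the formal positive charge, and O3 is its terminal oxygen. The other molecule is an alkene whose doubly bonded carbons are C8 and C5. C5 is a methylene end with two hydrogens. C8 bears a methyl group and a dioxolane ring, attached through the ring carbon that lies between the two ring oxygens. The product closes a ring through C8, O3, N6, N9 and C5, and its drawing has no formal charges. C8 then has four different substituents: the methyl group, the dioxolane ring, O3 and C5. The drawing gives one configuration at this centre.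

Nothing was optimised in a solvent model: the gas-phase geometries are kept, and the energy in such a model is computed on them as they are; barriers are heights above the separated molecules; one level serves throughout, B3LYP-D3(BJ)/def2-SVP, and the energies are electronic. The barrier of this step is 21.8 kcal/mol in a conductor-like polarizable continuum model of acetonitrile, 20.2 kcal/mol in the SMD (solvation model based on density) continuum model of acetonitrile, and the shift is -1.6 kcal/mol. With 284 steps of this class counted, this change of model moves the barrier by -1.5 kcal/mol in the median; -1.9 kcal/mol to -1.2 kcal/mol covers eight of ten steps; this step belongs to those counted and lies within that span. For a further step that belongs to this class, the barrier in the SMD model of acetonitrile is estimated as the one in the conductor-like model of acetonitrile less 1.5 kcal/mol, plus or minus 0.4 kcal/mol, the span's greatest distance from the median; the margin takes up the spread of the shift: how near a continuum model comes to a real solvent is another matter. Taking this step as the case, 21.8 kcal/mol less 1.5 kcal/mol is 20.3 kcal/mol; in the SMD model of acetonitrile the calculation finds 20.2 kcal/mol; the two lie 0.1 kcal/mol apart, inside the margin; with nothing taken off the gap would be 1.6 kcal/mol.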